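What is the barrier of the step below, and how far does the quoted number move with the level of theory and the medium?

In `CS[C:3](=[S:9])[O:7][CH2:2]/[CH:5]=[CH:4]/c1ccc(Br)cc1>>CS[C:3]([S:9][C@H:4](c1ccc(Br)cc1)[CH:5]=[CH2:2])=[O:7]`, the bond S9-C4 forms and the bond O7-C2 breaks. On the left, C3 carries a methylsulfanyl group, a doubly bonded S9 and a singly bonded O7. O7 is tied to the methylene carbon C2, C2 is joined to C5, and C5 is doubly bonded to C4, which bears the bromophenyl ring. On the right, C3 still carries the methylsulfanyl group, now with a doubly bonded O7 and a singly bonded S9. S9 is attached to C4, which holds the ring, a hydrogen and C5, and C5 is doubly bonded to the terminal carbon C2. Read off the two ends, S9-C3 drops to a single bond, C3-O7 rises to a double bond, C5-C4 drops to a single bond and C2-C5 rises to a double bond.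

The step drawn here, read from left to right, is a [3,3] rearrangement of an O-allylic thiono compound to the S-allylic thiolo compound, drawn as one step.

In the calculation, the reacting atoms form a ring of six atoms at the saddle point, a boat.

How high does this saddle point lie? What happens to that number when the level of theory changes, and what happens when a continuum medium enters? Unless something else is named, an energy here is an electronic energy at ωB97M-V/def2-TZVP on geometries from B3LYP-D3(BJ)/def2-SVP in the gas phase and a barrier is counted from the reactant at its lowest located minimum. On that convention the step has a barrier of 29.9 kcal/mol above the reactant at its lowest located minimum, in electronic energy at ωB97M-V/def2-TZVP//B3LYP-D3(BJ)/def2-SVP in the gas phase.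

What do the other levels make of the same saddle point? One set of structures, the saddle point and the minima on both sides as optimised at B3LYP-D3(BJ)/def2-SVP, gives a barrier in electronic energy above the reactant at its lowest located minimum in the gas phase of 23.5 kcal/mol at B3LYP-D3(BJ)/def2-SVP, 28.4 kcal/mol at B3LYP/6-31G(d), 21.7 kcal/mol at B3LYP-D3(BJ)/def2-TZVP, 26.6 kcal/mol at PBE0-D3(BJ)/def2-TZVP and 29.9 kcal/mol at ωB97M-V/def2-TZVP.

Each of these values can then be set against the level on which the geometries were optimised. Going from B3LYP-D3(BJ)/def2-SVP to B3LYP/6-31G(d)//B3LYP-D3(BJ)/def2-SVP, in electronic energy in the gas phase, raises the barrier, counted from the reactant at its lowest located minimum, by 4.9 kcal/mol. Next, going from B3LYP-D3(BJ)/def2-SVP to B3LYP-D3(BJ)/def2-TZVP//B3LYP-D3(BJ)/def2-SVP, in electronic energy in the gas phase, lowers the barrier, counted from the reactant at its lowest located minimum, by 1.8 kcal/mol. The third comparison runs the same way as the first: going from B3LYP-D3(BJ)/def2-SVP to PBE0-D3(BJ)/def2-TZVP//B3LYP-D3(BJ)/def2-SVP, in electronic energy in the gas phase, raises the barrier, counted from the reactant at its lowest located minimum, by 3.1 kcal/mol.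

Four continuum treatments remain. With the first, at B3LYP-D3(BJ)/def2-SVP, in electronic energy, a conductor-like polarizable continuum model of acetonitrile in place of the gas phase lowers the barrier, counted from the reactant at its lowest located minimum, by 2.6 kcal/mol. With the second, at B3LYP-D3(BJ)/def2-SVP, in electronic energy, the SMD (solvation model based on density) continuum model of acetonitrile in place of the gas phase lowers the barrier, counted from the reactant at its lowest located minimum, by 1.9 kcal/mol. With the third, at B3LYP-D3(BJ)/def2-SVP, in electronic energy, a conductor-like polarizable continuum model of toluene in place of the gas phase lowers the barrier, counted from the reactant at its lowest located minimum, by 1.4 kcal/mol. With the fourth, at B3LYP-D3(BJ)/def2-SVP, in electronic energy, the SMD (solvation model based on density) continuum model of toluene in place of the gas phase moves the barrier, counted from the reactant at its lowest located minimum, by 0.5 kcal/mol: the two values count as about the same.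

Where does the step lead? The step has a -3.8 kcal/mol reaction energy between the minima at the two ends of the path, in electronic energy at B3LYP-D3(BJ)/def2-SVP in the gas phase. It also has a -6.1 kcal/mol reaction energy between the minima at the two ends of the path, in electronic energy at ωB97M-V/def2-TZVP//B3LYP-D3(BJ)/def2-SVP in the gas phase.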